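The ring of atoms in which the bonds change in `COC(=O)[C:2]#[N+:4][N-:7]C.N#C[C:3]#[CH:1]>>COC(=O)[c:2]1[n:4][n:7](C)[cH:1][c:3]1C#N` has five members at the saddle point: C2, N4, N7, C1 and C3. Three of these atoms come from `C[N-:7][N+:4]#[C:2]C(=O)OC`, an open chain. In it C2 carries the methyl ester group and is joined by a triple bond to N4, which bears a formal positive charge. N7, the next atom along, bears a formal negative charge and a methyl group. The other two atoms come from `[CH:1]#[C:3]C#N`, whose triple bond joins C3, the carbon that carries the cyano group, to C1, the carbon that carries the one hydrogen. C2 and N7 are the two ends of the chain, and C3 and C1 are the two ends of the alkyne unit, so joining end to end closes a ring.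

The product as drawn, `COC(=O)[c:2]1[n:4][n:7](C)[cH:1][c:3]1C#N`, is a five-membered ring and shows which ends meet: C2-C3 forms and N7-C1 forms. Two bonds form in this step, and no bond on the drawn structures breaks. C2-N4 drops to a double bond in the drawn product, and C3-C1 drops to a double bond as well. The ester group and the cyano group therefore stand on neighbouring ring carbons, C2 and C3. The methyl group stays on N7, now a ring nitrogen bonded to C1, the carbon with the hydrogen. The formal charges of the chain are gone from the drawn product, whose ring atoms bear none. All of this can be read from the drawings; how high the barrier to this ring closure stands cannot.

Energies are electronic, at B3LYP-D3(BJ)/def2-SVP; the barrier is counted from the complex of the two partners; each number in a solvent rests on single points at the gas-phase geometries and is set against the gas phase; 0.5 kcal/mol or less counts as about the same.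

The calculation gives a barrier of 10.0 kcal/mol in the gas phase.

With the conductor-like model, acetonitrile lowers the barrier by 2.4 kcal/mol; toluene lowers it by 1.3 kcal/mol.

With SMD, acetonitrile lowers the barrier by 2.6 kcal/mol; toluene lowers it by 1.0 kcal/mol.

Which of the two continuum models is used, the conductor-like one or SMD, moves the barrier by no more than 0.5 kcal/mol for either solvent.

Charges are IAO charges.

The labelled atoms are C2, N4 and N7 of the open chain and C3 and C1 of the alkyne unit, and at them C2-C3 and N7-C1 form while C2-N4, N4-N7 and C3-C1 change their bond order.

Signs aside, the labelled atoms bear 0.14 e less charge at the transition state than at the reactant end of the path.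

Of every 100 steps computed alike whose labelled atoms bear over 0.10 e less charge, signs aside, at the transition state, acetonitrile in the conductor-like model lowers the barrier in 31, leaves it about the same in 36 and raises it in 33: this step is one of the 31 with the lower barrier; in SMD acetonitrile lowers this step's barrier.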